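Notes to self on the fragmentation of `C[C@@H:5]([OH:9])[CH2:7][CH:6]=O`. Bond bookkeeping: O9-C6 forms, C7-C6 breaks, C5-O9 breaks, and C5-C7 rises to a double bond. Written out, the whole step is `C[C@@H:5]([OH:9])[CH2:7][CH:6]=O>>C[CH:5]=[CH2:7].O=[CH:6][OH:9]`.

Reading the structures: O9 is the hydroxyl oxygen on C5, and C6 is the aldehyde carbon, joined to C5 through the methylene C7. The hydroxyl group leaves C5 and ends up on C6, which gives `O=[CH:6][OH:9]`. C5 and C7 stay behind with the methyl group as `[CH2:7]=[CH:5]C`. At the saddle point the reacting atoms C5, O9, C6 and C7 form a ring of four atoms.

The saddle point and the minima on both sides were optimised at B3LYP-D3(BJ)/def2-SVP in the gas phase. Every other level below is a single point on those structures.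

Questions to keep open while reading on. How high is the barrier for a step that trades two bonds for two others across a four-membered ring? How does the number differ when the same structures are handed to the other levels? What does the dispersion term contribute here?

Convention for everything that comes next: energies are given in electronic energy at B3LYP-D3(BJ)/def2-SVP in the gas phase, unless something else is named, and a barrier is counted from the minimum at the reactant end of the path.

Barriers, one level after another: keeping the structures of the saddle point and of the minima on both sides as B3LYP-D3(BJ)/def2-SVP gave them, the barrier in electronic energy above the minimum at the reactant end of the path in the gas phase is 56.1 kcal/mol at B3LYP-D3(BJ)/def2-SVP, 56.1 kcal/mol at B3LYP/def2-SVP and 59.4 kcal/mol at ωB97M-V/def2-TZVP.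

Reaction energies get their own paragraph. For the geometry's own level the calculation finds a reaction energy in electronic energy between the minima at the two ends of the path at B3LYP-D3(BJ)/def2-SVP in the gas phase that comes to 0.7 kcal/mol. With the dispersion term left out, the result is a reaction energy in electronic energy between the minima at the two ends of the path at B3LYP/def2-SVP//B3LYP-D3(BJ)/def2-SVP in the gas phase that comes to -0.7 kcal/mol. The third level gives a reaction energy in electronic energy between the minima at the two ends of the path at ωB97M-V/def2-TZVP//B3LYP-D3(BJ)/def2-SVP in the gas phase that comes to 2.1 kcal/mol.

Now the shifts in the barrier against the geometry's own level, same order of levels. On the dispersion term: at B3LYP-D3(BJ)/def2-SVP, in electronic energy, the D3(BJ) dispersion term moves the barrier, counted from the minimum at the reactant end of the path, by 0.1 kcal/mol, which counts as about the same. For the third level: set against B3LYP-D3(BJ)/def2-SVP, ωB97M-V/def2-TZVP//B3LYP-D3(BJ)/def2-SVP raises the barrier, counted from the minimum at the reactant end of the path, by 3.3 kcal/mol, both in electronic energy in the gas phase.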